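`O=[C:9]1[C@H:6]2[CH:5]=[CH:11][C@@:3](C(F)(F)F)([O:1]1)[C:8](C(F)(F)F)=[CH:2]2>>O=[C:9]=[O:1].FC(F)(F)[c:3]1[cH:11][cH:5][cH:6][cH:2][c:8]1C(F)(F)F`

`CO[C:8]1=[CH:2][C@H:6]2[C:9](=O)[O:1][C@:3]1(C(F)(F)F)[CH:11]=[CH:5]2>>O=[C:9]=[O:1].CO[c:8]1[c:3](C(F)(F)F)[cH:11][cH:5][cH:6][cH:2]1`

Each of the two reactions drawn here, read from left to right, is a retro-Diels-Alder loss of carbon dioxide from the bicyclic adduct of a 2-pyrone and an alkyne.

The trifluoromethyl member and the methoxy member share one skeleton: a bridged bicycle built on a six-membered carbon ring, with a two-atom ester bridge across it. With labels, the ring runs C3, C11, C5, C6, C2, C8, and the bridge of O1 and C9 spans C3 and C6: O1 sits on C3, and the carbonyl carbon C9 sits on C6. As drawn, the ring's double bonds are C5-C11 and C2-C8. C6 carries a hydrogen, and C3 carries a trifluoromethyl group in both members. Two bonds break, C6-C9 and C3-O1, and none forms. O1-C9 rises to a double bond, and C9 ends up with O1 and its carbonyl oxygen as carbon dioxide. The six ring carbons stay linked and end up as a benzene ring.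

The one change is the group on C8: a trifluoromethyl group in the trifluoromethyl member, a methoxy group in the methoxy member. C8 is in neither breaking bond. It sits next to a reacting atom, bonded directly to C3, which loses its bond to O1. Its other ring neighbour is C2, and C2 is bonded to C6, which loses its bond to C9. The arene from the trifluoromethyl member carries trifluoromethyl groups on the adjacent carbons C3 and C8. The arene from the methoxy member carries a trifluoromethyl group on C3 and a methoxy group on C8.

Electronic energy and the level B3LYP-D3(BJ)/def2-SVP apply to every barrier here; for either member a barrier is the height above the reactant at its lowest located minimum; the geometries come from the gas phase for both media; gaps of 1.0 kcal/mol or less are left uncalled.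

In the gas phase the barrier is 15.8 kcal/mol for the trifluoromethyl member and 17.2 kcal/mol for the methoxy member; the trifluoromethyl member's is the lower by 1.4 kcal/mol.

In a conductor-like polarizable continuum model of acetonitrile, the trifluoromethyl member has a barrier of 15.3 kcal/mol and the methoxy member one of 16.0 kcal/mol: the two lie 0.7 kcal/mol apart, too close to call.

The trifluoromethyl member's barrier moves by -0.5 kcal/mol from the gas phase to the conductor-like model of acetonitrile, the methoxy member's by -1.2 kcal/mol; the methoxy member's barrier less the trifluoromethyl member's makes a gap of +1.4 kcal/mol before the change and of +0.7 kcal/mol after, a move of 0.7 kcal/mol.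

For the 329 pairs counted in this class, which 247 reactions make up, a single barrier moves by a median of 1.0 kcal/mol, the gap of a pair by a median of 0.4 kcal/mol, signs left aside; eight of ten gaps stay within 0.7 kcal/mol; the order that is called in the gas phase, in 129 pairs, stands in the conductor-like model of acetonitrile in 109, is turned round in none and is too close to call in 20; the class's count takes in this pair too.

Should a further pair of this class come up, the estimate of the gap in the conductor-like model of acetonitrile is the gap in the gas phase, to within 0.7 kcal/mol in eight cases of ten; the barriers themselves move at least twice as far: 1.0 kcal/mol in the median against 0.4 kcal/mol; the 0.7 kcal/mol comes from the spread of the gaps' moves and says nothing of the error of the continuum model.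

For this pair the gap's move is 0.7 kcal/mol: within the 0.7 kcal/mol that covers eight cases of ten; the pair's order, called in the gas phase, comes too close to call in the conductor-like model of acetonitrile.

How often such an estimate holds was counted on some computed cases of the class; for further cases it may hold less often.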